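`C[C:7](C)=[CH:6]/[C:4](N)=[CH:2]\N`

Start with the substituents on this open-chain diene: two methyl groups sit on C7, one hydrogen on C6, an amino group on C4, and another amino group and one hydrogen on C2, as drawn in `C[C:7](C)=[CH:6]/[C:4](N)=[CH:2]\N>>C[C:7]1(C)[CH:6]=[C:4](N)[C@@H:2]1N`. What changes in this step is this: a carbon-carbon bond forms, a carbon-carbon single bond becomes a double bond and two carbon-carbon double bonds become single bonds; the class of this step holds steps that start from one molecule, taken from a public data set and computed anew, that share one pattern of such changes with it. Membership goes by the changing bonds and by which of them share an atom, not by what else the molecule bears; the largest member has 10 non-hydrogen atoms. The reacting carbons make up a chain of four, running C7, C6, C4, C2, with double bonds at C7-C6 and C4-C2 and a single bond at C4-C6 between them. Both ends of the chain carry substituents: C7 has no hydrogen at all, and C2 has one hydrogen and one amino group. The amino group on C2 stands on the same side of the C4-C2 double bond as C6. In this step the two ends of the chain join as C7-C2 forms. C7-C6 drops to a single bond, C4-C2 drops to a single bond, and C4-C6 rises to a double bond. At the saddle point the reacting atoms form a ring of four atoms. The product is a cyclobutene: its new ring bond, C7-C2, links the carbon with two methyl groups to C2, now a stereocentre, and the ring double bond runs from C4, which bears an amino group, to C6. Barriers from the minimum at the reactant end of the path, in electronic energy, in the gas phase, on geometries optimised at B3LYP-D3(BJ)/def2-SVP. 46.7 kcal/mol at B3LYP/def2-SVP, 45.9 kcal/mol at B3LYP-D3(BJ)/def2-SVP: this step's barrier moves by -0.8 kcal/mol between the two. That move has a median of -0.5 kcal/mol in its class (388 steps computed alike) and runs from -1.2 kcal/mol to +0.1 kcal/mol in eight of ten: this step lies inside that span. A small median move, -0.5 kcal/mol: the allowance is what to mind; take the barrier at B3LYP/def2-SVP of a next step computed alike and add the median of its class; the barrier at B3LYP-D3(BJ)/def2-SVP should lie within 0.7 kcal/mol of that: it held in eight of ten or more of these steps. This step's own two misses: 0.8 kcal/mol with nothing added, 0.3 kcal/mol with the median added (46.2 kcal/mol against 45.9 kcal/mol); the second is within the allowance. This step is one of the 388 steps counted.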